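The bonds to be made in `C1CC1[N+:6](=[CH2:2])[O-:1].C[N:9]=[CH2:7]>>C[N:9]1[O:1][N:6](C2CC2)[CH2:2][CH2:7]1` are C2-C7 and O1-N9. The step drawn here, read from left to right, is a 1,3-dipolar cycloaddition of a nitrone to an imine. This way round is one of two ways in which these two partners could add; calculation alone does not settle which way such partners take in an experiment. The nitrone `C1CC1[N+:6](=[CH2:2])[O-:1]` carries a formal positive charge on N6 and a formal negative charge on O1. N6 is bonded to O1, to the methylene carbon C2 by a double bond, and to a cyclopropyl ring. The imine `C[N:9]=[CH2:7]` has a double bond between the methylene carbon C7 and N9, and N9 bears a methyl group. C2-N6 drops to a single bond, and C7-N9 drops to a single bond. In the product `C[N:9]1[O:1][N:6](C2CC2)[CH2:2][CH2:7]1`, a five-membered ring, O1 now bears both N6 and N9, C2 and C7 are linked methylene groups, and the formal charges are gone. On geometries from B3LYP-D3(BJ)/def2-SVP throughout: electronic energies in the gas phase, with barriers from the separated molecules. This step's barrier reads 12.5 kcal/mol at B3LYP-D3(BJ)/def2-SVP and 18.1 kcal/mol at B3LYP-D3(BJ)/def2-TZVP, a move by +5.6 kcal/mol. In its class the 65 steps computed alike have a median move of +5.2 kcal/mol; eight of ten of those steps lie between +4.1 kcal/mol and +6.7 kcal/mol: this step lies inside that span. The class's median added to the barrier at B3LYP-D3(BJ)/def2-SVP estimates the barrier at B3LYP-D3(BJ)/def2-TZVP for a next step computed alike, 1.5 kcal/mol being the allowance: no fewer than eight of ten counted steps lay within the allowance. With no median added, this step's two barriers, 12.5 kcal/mol and 18.1 kcal/mol, are 5.6 kcal/mol apart; counting the median in, the sum is 17.7 kcal/mol, the distance 0.4 kcal/mol: within the allowance. The 65 steps counted do not include this step.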